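`[C@H:9]1([CH2:7][NH:1][CH2:5][CH2:3][C@H:4]1[c:8]1ccc(F)cc1)[CH2:2]Sc1ccccc1`

A: The part that moves is the ring C3-C5-N1-C7-C9-C4, in this molecule: `[C@H:9]1([CH2:7][NH:1][CH2:5][CH2:3][C@H:4]1[c:8]1ccc(F)cc1)[CH2:2]Sc1ccccc1`

B: What does that ring do?

A: The motion is a piperidine ring leaving its chair.

B: What hangs on it?

A: A fluorophenyl ring sits at C4, and at C9 a methylene arm runs through sulfur to a phenyl ring.

B: Where do the numbers come from?

A: The energies and structures were obtained with the neural network potential OrbMol v2.

B: A forecast came first, made from the drawing alone.

A: The forecaster started from the ordinary chair to twist-boat conversion of a saturated ring amine, with nearly eclipsed ring bonds in a half-chair-like region setting most of the barrier. N1 carried only one hydrogen and a lone pair, which the forecaster thought would trim that cost, while its shorter bonds pushed the other way, and the two effects were taken as nearly cancelling. H1 started axial and the nitrogen could adjust its shape in passing, so it was judged to add little strain. The groups on C4 and C9 were trans and both equatorial, and a twist-boat seemed able to keep them roughly pseudo-equatorial, though their gauche relationship would change as the torsion about C4-C9 shifted. A favourable contact between the aryl ring and the sulfur arm might weaken, yet the flexible arm could rotate and recover part of it. The barrier was therefore placed a little above the plain ring value, with the twist-boat above the chair by the ring's usual gap plus a small penalty from the substituents.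

B: What did the calculation find for the ring?

A: In the chair, H1 on N1 is axial, C2 on C9 is equatorial and C8 on C4 is equatorial. A chair stands at the start and a twist-boat at the end.

B: And its shape along the way?

A: At the saddle point the total pucker of the ring comes to 0.59 Å; it is 0.55 Å in the chair and 0.80 Å in the twist-boat. The sum of the three bond angles at N1 moves from about 330° through 349° at the saddle to about 335°.

B: What does the step cost?

A: Barriers count from the starting form, in gas-phase electronic energy, unless said otherwise. This step has a barrier of 11.5 kcal/mol in electronic energy. The path was traced from one initial conformer.

B: How did the forecast do on that barrier?

A: The guess of 10.8 kcal/mol for the barrier in electronic energy proved 0.7 kcal/mol too low.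

B: And where does the step finish?

A: The step ends 5.9 kcal/mol above its start in electronic energy. The guess for the end minus the start in electronic energy, 6.2 kcal/mol, ended up 0.3 kcal/mol too high. That leaves a return barrier of 5.6 kcal/mol in electronic energy.

B: What about free energy?

A: The step carries 11.0 kcal/mol as the free energy of activation at 298 K (Grimme's treatment of low modes). In free energy at 298 K the end lies at 5.8 kcal/mol against the start.

B: What stands behind these energies?

A: The potential approximates ωB97M-V in def2-TZVPD.

B: And what lies beyond the twist-boat?

A: This is the first leg of a ring inversion; the way on to the other chair was not computed.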